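Which groups sit on the reacting atoms? In `C[BH-:9](C)[N+:5](c1ccco1)=[C:3](C)C>>C[B:9](C)[N:5](c1ccco1)[CH:3](C)C`, B9 carries two methyl groups and H9, and it has a formal negative charge. C3 carries two methyl groups and is drawn with a double bond to N5. N5 has a formal positive charge, is bonded to both B9 and C3, and also carries a furan ring, joined through the ring carbon next to the ring oxygen.

The step drawn here, read from left to right, is a hydride shift from boron to carbon in the Lewis adduct of a borane and an imine. The step starts from the Lewis adduct of the borane and the imine, and the B-N bond stays; the saddle point and the path are computed here for that adduct alone, in the gas phase.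

Which bonds change as drawn? B9-H9 breaks and H9-C3 forms, so H9 passes from boron to the carbon of the double bond. C3-N5 drops to a single bond.

What is new in the product? C3 now bears the former H9 and its two methyl groups: an isopropyl group on N5. B9 bears its two methyl groups and N5, and both B9 and N5 are formally neutral.

Gas phase, electronic energies, barriers from the reactant at its lowest located minimum; the geometries come from B3LYP-D3(BJ)/def2-SVP.

This step's barrier is 20.5 kcal/mol at B3LYP/def2-SVP and 20.0 kcal/mol at B3LYP-D3(BJ)/def2-SVP: it moves by -0.5 kcal/mol.

In its class the 108 steps computed alike have a median move of 0.0 kcal/mol; eight of ten moves range from -0.5 kcal/mol to +0.6 kcal/mol: this step lies at the lower edge of that span.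

The class's median move is small, 0.0 kcal/mol, so it is the allowance that counts; take the barrier at B3LYP/def2-SVP of a next step computed alike and add the median of its class; the barrier at B3LYP-D3(BJ)/def2-SVP should lie within 0.6 kcal/mol of that: eight of ten or more of the steps counted came within the allowance.

This step's own barriers, 20.5 kcal/mol at B3LYP/def2-SVP and 20.0 kcal/mol at B3LYP-D3(BJ)/def2-SVP, differ by 0.5 kcal/mol; counting the median in, the sum is 20.5 kcal/mol, the distance 0.5 kcal/mol: within the allowance.

This step is one of the 108 steps counted.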